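`C[C:4]1=[CH:8][C@@H:7](c2cccnc2)[O:1]1`

Study note. Methyl group on C4, a pyridine ring on C7, one hydrogen on C8, and O1 closing the ring between C4 and C7: all of that can be read straight off `C[C:4]1=[CH:8][C@@H:7](c2cccnc2)[O:1]1>>C[C:4](/[CH:8]=[CH:7]/c1cccnc1)=[O:1]`.

The step drawn here, read from left to right, is a four-electron ring opening of a 2H-oxete.

The reactant ring has four atoms, in the order O1, C4, C8, C7, and it holds one double bond, C4-C8. C4 bears the methyl group and carries no hydrogen. C8 bears one hydrogen and no other substituent. C7 is the saturated ring carbon: it bears one hydrogen and the pyridine ring, and it is the only stereocentre in the molecule. The pyridine ring is attached through a ring carbon separated from the ring nitrogen by one further carbon. That ring and the methyl group are drawn the same on both sides of the arrow, and the hydrogens on C8 and C7 stay on their carbons. Nothing is added or lost, so reactant and product are isomers.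

Now the bonds. O1-C7 breaks, and this is the one bond that is lost outright; the four-membered ring opens with it. O1-C4 rises to a double bond. C8-C7 rises to a double bond. C4-C8 drops to a single bond.

New in `C[C:4](=[O:1])/[CH:8]=[CH:7]/c1cccnc1` are a ketone at C4 and a double bond between C8 and C7, with C4 and the pyridine ring trans across it. C7 is no longer a stereocentre, and the pyridine ring is the one ring left.

Both barriers are electronic energies in the gas phase, counted from the reactant at its lowest located minimum, on geometries from B3LYP-D3(BJ)/def2-SVP. This step's barrier is 18.4 kcal/mol at B3LYP-D3(BJ)/def2-SVP and 16.1 kcal/mol at B3LYP-D3(BJ)/def2-TZVP: it moves by -2.3 kcal/mol. Eight of ten of the 206 steps of its class computed alike show a move between -2.4 kcal/mol and -1.3 kcal/mol, with a median of -1.8 kcal/mol: this step lies inside that span. What to allow for on a next step of this class computed alike: 0.6 kcal/mol around the barrier at B3LYP-D3(BJ)/def2-SVP with the class's median added, as in eight of ten or more of these steps. This step's own sum, 16.6 kcal/mol, misses its barrier at B3LYP-D3(BJ)/def2-TZVP by 0.5 kcal/mol: within the allowance.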